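Read from left to right, `Fc1c(F)c(F)c(C2([S@H+:7][SiH2-:2])CC2)c(F)c1F>>Fc1c(F)c(F)c(C2([S:7][SiH3:2])CC2)c(F)c1F` calls for two changes in the bonds as drawn: S7-H7 breaks and Si2-H7 forms. The step drawn here, read from left to right, is a shift of a hydrogen from sulfur to silicon in the Lewis adduct of a silylene with a single thiol molecule, the second half of the insertion into the S-H bond, computed in the gas phase. In the reactant S7 carries a formal positive charge and Si2 a formal negative one, and the structure on the right carries neither. A three-membered carbon ring and a benzene ring bearing five fluorine atoms meet at one carbon. That carbon holds the sulfur on both sides of the arrow.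

How high is the saddle point that separates these two structures? And when a review quotes "the barrier" of this step, which number does it mean: how far does the figure move with the kind of energy, with the electronic method on unchanged geometries, and with a surrounding medium?

Unless something else is named, an energy here is an electronic energy at ωB97M-V/def2-TZVP on geometries from B3LYP-D3(BJ)/def2-SVP in the gas phase and a barrier is counted from the reactant at its lowest located minimum. On that footing, the calculation places the saddle point at a 19.5 kcal/mol barrier above the reactant at its lowest located minimum, in electronic energy at ωB97M-V/def2-TZVP//B3LYP-D3(BJ)/def2-SVP in the gas phase.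

The kinds of energy form a ladder that starts from this bare value. Its next rung is a 17.2 kcal/mol barrier above the reactant at its lowest located minimum, in electronic energy with zero-point energy at ωB97M-V/def2-TZVP//B3LYP-D3(BJ)/def2-SVP in the gas phase. Then comes a 17.0 kcal/mol barrier above the reactant at its lowest located minimum, in enthalpy at ωB97M-V/def2-TZVP//B3LYP-D3(BJ)/def2-SVP in the gas phase. The free energy of activation is the Gibbs free energy of the saddle point minus that of the reactant minimum. For this step the computed value is a 17.3 kcal/mol barrier above the reactant at its lowest located minimum, in free energy (harmonic, 1 atm) at ωB97M-V/def2-TZVP//B3LYP-D3(BJ)/def2-SVP in the gas phase. The treatment of the low modes enters with a 17.3 kcal/mol barrier above the reactant at its lowest located minimum, in free energy (low modes after Grimme, 1 atm) at ωB97M-V/def2-TZVP//B3LYP-D3(BJ)/def2-SVP in the gas phase. The standard state enters with a 17.3 kcal/mol barrier above the reactant at its lowest located minimum, in free energy (harmonic, 1 M) at ωB97M-V/def2-TZVP//B3LYP-D3(BJ)/def2-SVP in the gas phase, and both changes at once give a 17.3 kcal/mol barrier above the reactant at its lowest located minimum, in free energy (low modes after Grimme, 1 M) at ωB97M-V/def2-TZVP//B3LYP-D3(BJ)/def2-SVP in the gas phase.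

The same ladder can be read on the functional used for the geometries. Going from electronic energy to electronic energy with zero-point energy at B3LYP-D3(BJ)/def2-SVP in the gas phase lowers the barrier, counted from the reactant at its lowest located minimum, by 2.3 kcal/mol. Going from electronic energy to enthalpy at B3LYP-D3(BJ)/def2-SVP in the gas phase lowers the barrier, counted from the reactant at its lowest located minimum, by 2.5 kcal/mol. Going from electronic energy to free energy (low modes after Grimme, 1 M) at B3LYP-D3(BJ)/def2-SVP in the gas phase lowers the barrier, counted from the reactant at its lowest located minimum, by 2.2 kcal/mol.

What does the electronic method alone contribute, with the structures held in place? Set side by side, the barrier in electronic energy above the reactant at its lowest located minimum in the gas phase, always with the saddle point and the minima on both sides as optimised at B3LYP-D3(BJ)/def2-SVP, comes to 15.4 kcal/mol at B3LYP-D3(BJ)/def2-SVP, 16.1 kcal/mol at B3LYP/6-31G(d), 17.7 kcal/mol at ωB97X-D/6-311+G(d,p) and 19.5 kcal/mol at ωB97M-V/def2-TZVP. Against the level of the geometries, from B3LYP-D3(BJ)/def2-SVP to B3LYP/6-31G(d)//B3LYP-D3(BJ)/def2-SVP the barrier, counted from the reactant at its lowest located minimum, moves by 0.7 kcal/mol: the two values count as about the same; both barriers are in electronic energy in the gas phase. From B3LYP-D3(BJ)/def2-SVP to ωB97X-D/6-311+G(d,p)//B3LYP-D3(BJ)/def2-SVP the barrier, counted from the reactant at its lowest located minimum, rises by 2.3 kcal/mol; both barriers are in electronic energy in the gas phase.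

A continuum medium is the last variation on this saddle point. At B3LYP-D3(BJ)/def2-SVP, in electronic energy, a conductor-like polarizable continuum model of toluene in place of the gas phase raises the barrier, counted from the reactant at its lowest located minimum, by 2.0 kcal/mol, and at B3LYP-D3(BJ)/def2-SVP, in electronic energy, the SMD (solvation model based on density) continuum model of toluene in place of the gas phase raises the barrier, counted from the reactant at its lowest located minimum, by 1.4 kcal/mol. At B3LYP-D3(BJ)/def2-SVP, in electronic energy, a conductor-like polarizable continuum model of acetonitrile in place of the gas phase raises the barrier, counted from the reactant at its lowest located minimum, by 3.9 kcal/mol, and at B3LYP-D3(BJ)/def2-SVP, in electronic energy, the SMD (solvation model based on density) continuum model of acetonitrile in place of the gas phase raises the barrier, counted from the reactant at its lowest located minimum, by 3.4 kcal/mol.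

Where does the step lead? The path ends with a reaction energy that comes to -48.9 kcal/mol between the minima at the two ends of the path, in electronic energy at B3LYP-D3(BJ)/def2-SVP in the gas phase. The step shows a reaction energy that comes to -50.0 kcal/mol between the minima at the two ends of the path, in electronic energy at ωB97M-V/def2-TZVP//B3LYP-D3(BJ)/def2-SVP in the gas phase.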